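Take the five-membered carbon ring in `c1coc([C:4]2=[CH:3][CH:5]=[CH:6][C@H:8]2[SiH3:7])n1>>c1coc([C@@:4]2([SiH3:7])[CH:8]=[CH:6][CH:5]=[CH:3]2)n1` and look at what sits on it. C8 is the saturated ring carbon, and it bears the silyl group through Si7, along with one hydrogen. Right next to it in the ring stands C4, which bears an oxazole ring, attached through the carbon that lies between the ring oxygen and the ring nitrogen. The step drawn here, read from left to right, is a [1,5]-sigmatropic shift of a silyl group around a cyclopentadiene ring.

So what has to change to get you from left to right? Start with the silicon. Si7-C8 breaks, and Si7-C4 forms. What happens to the double bonds of the ring? On the left, C3 and C4 share one double bond, and C5 and C6 share the other. C3 and C5 are joined by a single bond, and so are C6 and C8. Now read across: C4-C3 drops to a single bond, and C5-C6 drops to a single bond. C3-C5 rises to a double bond, and C8-C6 rises to a double bond.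

And what stays as it was? The ring keeps its five carbons, and C3, C5 and C6 each keep their hydrogen. The silicon keeps its three hydrogens. The oxazole ring stays on C4, and none of its own bonds changes.

What is new on the right, then? C4 is now the saturated ring carbon, and it bears both the silyl group and the oxazole ring. C8 keeps its hydrogen and now carries a double bond to C6.

Gas phase, electronic energies, barriers from the reactant at its lowest located minimum; the geometries come from B3LYP-D3(BJ)/def2-SVP. This step's barrier is 14.5 kcal/mol at M06-2X/def2-TZVP and 15.0 kcal/mol at ωB97M-V/def2-TZVP: it moves by +0.5 kcal/mol. Its class, 212 steps computed alike, has a median of +1.0 kcal/mol for that change, with eight of ten from +0.7 kcal/mol to +1.1 kcal/mol: this step lies under the lower end of that span. The barrier at M06-2X/def2-TZVP with the class's median added came within 0.3 kcal/mol of the barrier at ωB97M-V/def2-TZVP in eight of ten or more of these steps: allow for as much on a next step of the class. On this step itself 14.5 kcal/mol with the median added gives 15.5 kcal/mol, 0.5 kcal/mol from the 15.0 kcal/mol at ωB97M-V/def2-TZVP: outside that allowance.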